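Question: for `Br[C:8]([CH:3]=[CH2:6])=[CH2:9].Fc1cc(F)cc(C[CH:4]=[O:1])c1>>Fc1cc(F)cc(C[C@@H:4]2[CH2:6][CH:3]=[C:8](Br)[CH2:9][O:1]2)c1`, how high is the barrier, how long are the forming bonds at the transition state, and where along the path does that transition state lie?

The forecaster judged on sight that this aldehyde would be a weak two-atom component. The step drawn here, read from left to right, is a hetero-Diels-Alder reaction of a diene with a heterodienophile. Partner A is `[CH2:6]=[CH:3][C:8](=[CH2:9])Br`, which bears C3, C6, C8 and C9, and partner B is `[O:1]=[CH:4]Cc1cc(F)cc(F)c1`, which bears O1 and C4. Two bonds form, C6-C4 and C9-O1, and they close a six-membered ring that contains O1. C3-C8 rises to a double bond. C6-C3 drops to a single bond, C8-C9 drops to a single bond and C4-O1 drops to a single bond. The bromine stays on C8.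

The forecaster reasoned that the carbonyl had no Lewis acid and no strongly electron-withdrawing neighbour to activate it. The difluorinated benzyl group was expected to act only weakly, through one methylene. The bromine on C8 was expected to deactivate the diene mildly. The forecaster concluded that a thermal addition between such ordinary partners should be difficult.

For the two new bonds, the forecaster argued from the polarity of the carbonyl. The diene terminus C6 should attack the electrophilic carbon C4, and the less reactive oxygen should be slower to close onto C9. C6-C4 was therefore expected to be the shorter bond at the transition state, with C9-O1 the longer. The forecaster pictured both bonds still stretched and the diene only partly flattened, and it concluded that the transition state would be central.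

Now the energies. Here the level is M06-2X/def2-TZVP//B3LYP-D3(BJ)/def2-SVP in the gas phase, energies are told in electronic energy with zero-point energy and a barrier is measured from the separated molecules, save where something else is named. This step's numbers are for its exo transition state, which lies above the endo one. Between the two sides of the step the calculation has a reaction energy that comes to -24.8 kcal/mol between the separate, relaxed molecules of the two sides, in electronic energy with zero-point energy at M06-2X/def2-TZVP//B3LYP-D3(BJ)/def2-SVP in the gas phase. The climb to the saddle point comes out as a 27.8 kcal/mol barrier above the separated molecules, in electronic energy with zero-point energy at M06-2X/def2-TZVP//B3LYP-D3(BJ)/def2-SVP in the gas phase. The blind forecast of 26.0 kcal/mol for the barrier in electronic energy with zero-point energy above the separated molecules at M06-2X/def2-TZVP//B3LYP-D3(BJ)/def2-SVP in the gas phase proved 1.8 kcal/mol too low, which counts as a hit.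

That saddle point has a single imaginary frequency of 549i cm-1, and along the path the bonds change in one stage. Next come the two distances. The optimised structure has C6-C4 measuring 2.06 Å at the transition state. The forecast of 2.05 Å for C6-C4 proved 0.01 Å too short, which counts as a hit. The new carbon-oxygen bond stands at C9-O1 measuring 2.02 Å. The forecast of 2.35 Å for C9-O1 proved 0.33 Å too long. For comparison, the finished ring has C6-C4 measuring 1.53 Å at the product end of the path and C9-O1 measuring 1.41 Å.

How far has the electronic change gone at this point? Bond orders are Wiberg bond orders in the IAO basis and charges are IAO charges, at B3LYP-D3(BJ)/def2-SVP. On the movement of charge between the molecules, partner A has given up 0.19 e of charge at the transition state, and partner B has taken up 0.19 e of charge at the transition state. The new bonds stand at a C6-C4 bond order of 0.46 at the transition state and a C9-O1 bond order of 0.36. Counted as progress, C6-C4 has covered 46% of the way to its product bond order, and C9-O1 has covered 37% of the way to its product bond order. The two forming bonds have made 42% of their change in bond order on average. The blind forecast that the transition state would be central holds: the saddle point is central.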